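The 4-(trifluoromethyl)phenyl member: `C[C:4](=[O:2])/[CH:3]=[C:8](/c1ccc(C(F)(F)F)cc1)[CH3:5]>>C/[C:4]([OH:2])=[CH:3]/[C:8](c1ccc(C(F)(F)F)cc1)=[CH2:5]`. The isopropyl member: `CC(C)/[C:8](=[CH:3]/[C:4](C)=[O:2])[CH3:5]>>CC(C)[C:8](/[CH:3]=[C:4](/C)[OH:2])=[CH2:5]`. The two reactions drawn here belong to one class: read from left to right, each is a [1,5] sigmatropic shift of hydrogen from a methyl group, cis to the carbonyl group, to the oxygen of an enone or enal, giving a dienol.

One thing differs between the two drawings: the group on C8, a 4-(trifluoromethyl)phenyl ring in the 4-(trifluoromethyl)phenyl member and an isopropyl group in the isopropyl member. Everything else is shared, so the next few lines cover both. Each reactant is a methyl ketone with a carbon-carbon double bond next to the carbonyl group: C4 carries O2 and a methyl group and is joined to C3, and C3 is double-bonded to C8. C8 holds the methyl carbon C5 and the varied group. H5 starts on C5 and ends on O2: H5-C5 breaks and H5-O2 forms. Along the chain between those two atoms the drawing changes as well: C5-C8 rises to a double bond, C8-C3 drops to a single bond, C3-C4 rises to a double bond, and C4-O2 drops to a single bond. The varied group is attached directly to C8, an atom of that chain and the neighbour of C5, the carbon that gives up H5. The bond from C8 to the group is drawn single on both sides, and the trifluoromethyl group of the ring stands para to that bond, further off. Each product has a hydroxyl group on C4, a methylene end at C5, and the varied group still on C8.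

A gap is called only where it is larger than 1.0 kcal/mol; no structure is optimised anew for the other kind of energy: geometries and harmonic frequencies are those of B3LYP-D3(BJ)/def2-SVP; the zero of both barriers is the reactant at its lowest located minimum; all barriers here come from one level, B3LYP-D3(BJ)/def2-SVP, in the gas phase; the free energies are for 298.15 K, each molecule taken as an ideal gas at 1 atm. For the 4-(trifluoromethyl)phenyl member the barrier in electronic energy is 26.3 kcal/mol, for the isopropyl member it is 27.4 kcal/mol: the two lie 1.1 kcal/mol apart, and the 4-(trifluoromethyl)phenyl member has the lower barrier. The 4-(trifluoromethyl)phenyl member comes to a barrier of 25.4 kcal/mol in free energy, the isopropyl member to one of 25.6 kcal/mol: 0.2 kcal/mol apart, and so too close to call. From electronic energy to free energy the 4-(trifluoromethyl)phenyl member's barrier moves by -0.9 kcal/mol and the isopropyl member's by -1.8 kcal/mol; taken as the isopropyl member's barrier less the 4-(trifluoromethyl)phenyl member's, the gap is +1.1 kcal/mol in electronic energy and +0.2 kcal/mol in free energy, a move of 0.9 kcal/mol. Among 75 counted pairs that 67 reactions of the class form, a barrier's move has a median size of 1.5 kcal/mol, a gap's move one of 0.3 kcal/mol, and eight of ten gaps move by no more than 0.6 kcal/mol; 28 of the pairs have a gap that is called in electronic energy: in free energy the order is kept in 22 of these, turned round in none and too close to call in 6; the count holds this pair too. Where a further pair of the class comes in, what the gap is in electronic energy serves as the estimate in free energy, and 0.6 kcal/mol is what eight of ten keep within; against a gap's 0.3 kcal/mol, a barrier's own median move is 1.5 kcal/mol: twice as much or more; these numbers leave aside how near the harmonic treatment comes to the truth. This pair's own move of the gap, 0.9 kcal/mol, lies beyond the 0.6 kcal/mol of eight in ten; the 4-(trifluoromethyl)phenyl member has the lower barrier in electronic energy; in free energy the two are too close to call.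

How often such an estimate holds was counted on some computed cases of the class; for further cases it may hold less often.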